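`C[C@@H:7]1[CH:9]=[C:6](c2ccccc2)[CH2:8][C:5](=O)[O:4]1`

Let us start with what we can read off the board. We have a six-membered lactone ring. O4 is bonded to C5, which carries the carbonyl oxygen, and to C7, which carries a methyl group and a hydrogen. C9 and C6 share the ring double bond, and the phenyl group sits on C6. C8 is a methylene group between C6 and C5.

We write the reaction as `C[C@@H:7]1[CH:9]=[C:6](c2ccccc2)[CH2:8][C:5](=O)[O:4]1>>C/[CH:7]=[CH:9]/[C:6](c1ccccc1)=[CH2:8].O=[C:5]=[O:4]`. Across the arrow, C8-C5 breaks and C7-O4 breaks. C8-C6 rises to a double bond, C9-C7 rises to a double bond, O4-C5 rises to a double bond, and C6-C9 drops to a single bond.

As drawn, from left to right, this step is a retro-hetero-Diels-Alder loss of carbon dioxide from a 3,6-dihydro-2-pyranone to a diene.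

The forecaster thought the lactone a stable closed-shell ring. It reasoned that the transition state would demand the stretching of a carbon-oxygen and a carbon-carbon single bond at once. The phenyl group on C6 should help by conjugating with the developing diene, and the methyl group on C7 should give a more substituted alkene end. The forecaster expected these groups to bring the barrier somewhat below that of an unsubstituted analog.

For the whole reaction, the forecaster reasoned that one fragment would be the very stable carbon dioxide and that the diene would gain from conjugation with the phenyl ring. It expected two single bonds to be traded for new pi bonds, among them the strong second carbon-oxygen pi bond of carbon dioxide. The forecaster concluded that the reaction would run clearly downhill in electronic energy.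

To go further we need an energy. What follows is electronic energy at ωB97M-V/def2-TZVP on geometries from B3LYP-D3(BJ)/def2-SVP in the gas phase wherever nothing else is named, with each barrier counted from the reactant at its lowest located minimum. The calculation gives a 37.7 kcal/mol barrier in electronic energy above the reactant at its lowest located minimum at ωB97M-V/def2-TZVP//B3LYP-D3(BJ)/def2-SVP in the gas phase. As to the height of this climb, the blind forecast of 37.0 kcal/mol for the barrier in electronic energy above the reactant at its lowest located minimum at ωB97M-V/def2-TZVP//B3LYP-D3(BJ)/def2-SVP in the gas phase came out 0.7 kcal/mol too low, which counts as a hit.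

Now we keep the structures and vary the method behind the energy. On the geometries optimised at B3LYP-D3(BJ)/def2-SVP, the saddle point's and those of the minima on both sides, the barrier in electronic energy above the reactant at its lowest located minimum in the gas phase comes to 32.0 kcal/mol at B3LYP-D3(BJ)/def2-SVP, 38.1 kcal/mol at M06-2X/6-311+G(d,p), 41.4 kcal/mol at M06-2X/6-31G(d), 34.4 kcal/mol at PBE0-D3(BJ)/def2-TZVP and 37.7 kcal/mol at ωB97M-V/def2-TZVP. Beside the second entry we note that set against B3LYP-D3(BJ)/def2-SVP, M06-2X/6-311+G(d,p)//B3LYP-D3(BJ)/def2-SVP raises the barrier, counted from the reactant at its lowest located minimum, by 6.1 kcal/mol, both in electronic energy in the gas phase. Beside the third, set against B3LYP-D3(BJ)/def2-SVP, M06-2X/6-31G(d)//B3LYP-D3(BJ)/def2-SVP raises the barrier, counted from the reactant at its lowest located minimum, by 9.4 kcal/mol, both in electronic energy in the gas phase. Beside the fourth, set against B3LYP-D3(BJ)/def2-SVP, PBE0-D3(BJ)/def2-TZVP//B3LYP-D3(BJ)/def2-SVP raises the barrier, counted from the reactant at its lowest located minimum, by 2.4 kcal/mol, both in electronic energy in the gas phase.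

Last we change the medium around the molecule, with two solvents and two continuum models each. Going from the gas phase to a conductor-like polarizable continuum model of acetonitrile at B3LYP-D3(BJ)/def2-SVP, in electronic energy, lowers the barrier, counted from the reactant at its lowest located minimum, by 3.0 kcal/mol. Staying with that solvent, going from the gas phase to the SMD (solvation model based on density) continuum model of acetonitrile at B3LYP-D3(BJ)/def2-SVP, in electronic energy, lowers the barrier, counted from the reactant at its lowest located minimum, by 1.9 kcal/mol. Turning to the other solvent, going from the gas phase to a conductor-like polarizable continuum model of toluene at B3LYP-D3(BJ)/def2-SVP, in electronic energy, lowers the barrier, counted from the reactant at its lowest located minimum, by 1.5 kcal/mol. And for its second model, going from the gas phase to the SMD (solvation model based on density) continuum model of toluene at B3LYP-D3(BJ)/def2-SVP, in electronic energy, moves the barrier, counted from the reactant at its lowest located minimum, by 0.7 kcal/mol, which counts as about the same.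

That leaves the place where the step leads. The path closes on a reaction energy in electronic energy between the minima at the two ends of the path at ωB97M-V/def2-TZVP//B3LYP-D3(BJ)/def2-SVP in the gas phase that comes to 1.5 kcal/mol. We also write down a reaction energy in electronic energy between the minima at the two ends of the path at B3LYP-D3(BJ)/def2-SVP in the gas phase that comes to 0.4 kcal/mol. Last comes a reaction energy in electronic energy between the separate, relaxed molecules of the two sides at ωB97M-V/def2-TZVP//B3LYP-D3(BJ)/def2-SVP in the gas phase that comes to 4.0 kcal/mol. The blind forecast of -14.0 kcal/mol for the reaction energy in electronic energy between the separate, relaxed molecules of the two sides at ωB97M-V/def2-TZVP//B3LYP-D3(BJ)/def2-SVP in the gas phase came out 18.0 kcal/mol too low.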